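`CCC#[C:1][C:5]#[N:8]`

Three atoms make up the ring in which everything happens: C1, C5 and N8, and they form that ring at the saddle point only. What has to be known about the step before any energy is asked for? The drawn structures tell it. In the reactant `CCC#[C:1][C:5]#[N:8]` the alkyne carbon C1 carries the cyano group through its carbon, C5. In the product `CCC#[C:1][N+:8]#[C-:5]` the same group hangs on C1 through its nitrogen, which now bears a formal positive charge, while C5 ends the chain with a formal negative charge. So C1-C5 breaks and C1-N8 forms, in the same step, and the ethyl end of the chain is a bystander in the drawing.

Where do the structures come from? The saddle point and the minima on both sides of it were optimised at B3LYP-D3(BJ)/def2-SVP in the gas phase; the two other levels are single points on those structures. Before an energy can be quoted, its convention has to be fixed: what follows is electronic energy at B3LYP-D3(BJ)/def2-SVP in the gas phase wherever nothing else is named, with each barrier counted from the minimum at the reactant end of the path.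

Now the sceptic's questions. How much does the height of this saddle point move when the level is exchanged? In which direction does it move? Do the two other levels move it by the same amount?

The shifts come ahead of the heights. For this migration of the cyano group, going from B3LYP-D3(BJ)/def2-SVP to M06-2X/def2-TZVP//B3LYP-D3(BJ)/def2-SVP, in electronic energy in the gas phase, lowers the barrier, counted from the minimum at the reactant end of the path, by 3.5 kcal/mol. Asked of the third level in turn, the calculation gives a separate answer: going from B3LYP-D3(BJ)/def2-SVP to ωB97M-V/def2-TZVP//B3LYP-D3(BJ)/def2-SVP, in electronic energy in the gas phase, lowers the barrier, counted from the minimum at the reactant end of the path, by 3.9 kcal/mol.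

What, then, are the heights themselves? For the passage through the three-membered ring the calculation gives a 67.5 kcal/mol barrier in electronic energy above the minimum at the reactant end of the path at B3LYP-D3(BJ)/def2-SVP in the gas phase. On the same structures it gives a 64.0 kcal/mol barrier in electronic energy above the minimum at the reactant end of the path at M06-2X/def2-TZVP//B3LYP-D3(BJ)/def2-SVP in the gas phase. The third value found for this saddle point is a 63.6 kcal/mol barrier in electronic energy above the minimum at the reactant end of the path at ωB97M-V/def2-TZVP//B3LYP-D3(BJ)/def2-SVP in the gas phase.

One question remains: what separates the two ends of the path, and how does that number answer to the level? The calculation gives a reaction energy in electronic energy between the minima at the two ends of the path at B3LYP-D3(BJ)/def2-SVP in the gas phase that comes to 25.3 kcal/mol. Next in the order of levels comes a reaction energy in electronic energy between the minima at the two ends of the path at M06-2X/def2-TZVP//B3LYP-D3(BJ)/def2-SVP in the gas phase that comes to 24.6 kcal/mol. The series closes with a reaction energy in electronic energy between the minima at the two ends of the path at ωB97M-V/def2-TZVP//B3LYP-D3(BJ)/def2-SVP in the gas phase that comes to 25.9 kcal/mol.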